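First I look at what sits on the atoms that react. The trifluoromethyl case is drawn as `FC(F)(F)[C:8]#[N+:6][O-:4].FC(F)(F)Oc1cccc([CH:5]=[O:9])c1>>FC(F)(F)Oc1cccc([C@H:5]2[O:4][N:6]=[C:8](C(F)(F)F)[O:9]2)c1`. One partner, `[O-:4][N+:6]#[C:8]C(F)(F)F`, is a chain of C8, N6 and O4, with a formal plus charge on N6, a formal minus charge on O4, and the trifluoromethyl group bonded to C8. The other partner, `[O:9]=[CH:5]c1cccc(OC(F)(F)F)c1`, is an aldehyde: C5 carries one hydrogen and a benzene ring, and O9 is double-bonded to C5. That benzene ring also bears a trifluoromethoxy group in the meta position.

Two bonds form, C8-O9 and O4-C5, and the reacting atoms C8, N6, O4, C5 and O9 make up a ring of five atoms. The product is `FC(F)(F)Oc1cccc([C@H:5]2[O:4][N:6]=[C:8](C(F)(F)F)[O:9]2)c1`. In it, O9-C5 drops to a single bond, and C8-N6 stands as a double bond where the partner shows a triple bond.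

Every member of the series does this with the same aldehyde. Only the group on C8 changes: besides the trifluoromethyl partner there are `C=C[C:8]#[N+:6][O-:4]` with a vinyl group, `[CH:8]#[N+:6][O-:4]` with a hydrogen, `C[C:8]#[N+:6][O-:4]` with a methyl group and `[O-:4][N+:6]#[C:8]Br` with a bromine. That group is bonded directly to a reacting atom, one of the atoms that takes up a new bond. Sorted by the atom bonded to C8, three members have a carbon there (trifluoromethyl, vinyl, methyl), one has hydrogen and one has bromine. The ring size at the transition state and the atoms taking up the new bonds are the same in all five.

How high is the barrier to this ring closure for each group, and which other quantity goes along with it from member to member? Now to the energies: unless the sentence names something else, read every energy as electronic energy at ωB97M-V/def2-TZVP on geometries from B3LYP-D3(BJ)/def2-SVP in the gas phase and every barrier as measured from the complex of the two partners. Over the five groups on C8, in rising order of the barrier in electronic energy above the complex of the two partners at ωB97M-V/def2-TZVP//B3LYP-D3(BJ)/def2-SVP in the gas phase: the bromo member, 17.0 kcal/mol, and the methyl member, 17.6 kcal/mol, and the vinyl member, 18.0 kcal/mol, about the same; the trifluoromethyl member, 19.5 kcal/mol; the hydrogen member, 21.0 kcal/mol. The five cover a range of 4.0 kcal/mol between the lowest and the highest value of the barrier in electronic energy above the complex of the two partners at ωB97M-V/def2-TZVP//B3LYP-D3(BJ)/def2-SVP in the gas phase in the series.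

Now the reaction energies. In rising order of the reaction energy in electronic energy between the minima at the two ends of the path at ωB97M-V/def2-TZVP//B3LYP-D3(BJ)/def2-SVP in the gas phase: the bromo member, -35.1 kcal/mol; the trifluoromethyl member, -32.7 kcal/mol; the methyl member, -31.1 kcal/mol, and the vinyl member, -30.8 kcal/mol, about the same; the hydrogen member, -29.7 kcal/mol. Does the reaction energy go along with the barrier here? Among the five members, in five of the seven pairs that differ in both, the lower barrier in electronic energy above the complex of the two partners at ωB97M-V/def2-TZVP//B3LYP-D3(BJ)/def2-SVP in the gas phase goes with the lower reaction energy between the minima at the two ends of the path, in the other two with the higher: the two do not go one way together.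

Next come the atoms of the forming ring. The charges are IAO charges and the bond orders are of Wiberg's kind, in the IAO basis, at B3LYP-D3(BJ)/def2-SVP. Where on the path do the five structures stand? The transition state is early in all five members. How much of the new bonding is there at that point? On average the two forming bonds stand at 30% of their change in bond order at the transition state of the trifluoromethyl member, and on average the two forming bonds stand at 32% of their change in bond order at the transition state of the vinyl member. For the other three, on average the two forming bonds stand at 31% of their change in bond order at the transition state of the hydrogen member, on average the two forming bonds stand at 32% of their change in bond order at the transition state of the methyl member and on average the two forming bonds stand at 30% of their change in bond order at the transition state of the bromo member.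

Do the two new bonds share that change evenly? C8-O9 and O4-C5 are about equally far along at the transition state of the vinyl member, and at the transition state of the methyl member, C8-O9 and O4-C5 are about equally far along. C8-O9 and O4-C5 are about equally far along at the transition state of the bromo member. The calculation also has a synchronicity of 0.83 at the transition state of the trifluoromethyl member and a synchronicity of 0.90 at the transition state of the hydrogen member, next to a synchronicity of 0.95 at the transition state of the vinyl member, a synchronicity of 0.98 at the transition state of the methyl member and a synchronicity of 0.95 at the transition state of the bromo member.

What about the distance across the forming C8-O9 bond? The optimised structures show a C8-O9 distance of 1.87 Å at the transition state of the trifluoromethyl member, a C8-O9 distance of 1.92 Å at the transition state of the vinyl member and a C8-O9 distance of 1.90 Å at the transition state of the hydrogen member. The remaining two have a C8-O9 distance of 1.93 Å at the transition state of the methyl member and a C8-O9 distance of 1.93 Å at the transition state of the bromo member.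

C8 itself carries the group that varies, and its charge comes next. In rising order of the charge on C8 at the transition state: the bromo member, 0.00 e, and the hydrogen member, 0.00 e, about the same; the trifluoromethyl member, 0.08 e; the methyl member, 0.18 e, and the vinyl member, 0.18 e, about the same. Does the charge on C8 go along with the barrier here? Among the five members, in five of the six pairs that differ in both, the lower barrier in electronic energy above the complex of the two partners at ωB97M-V/def2-TZVP//B3LYP-D3(BJ)/def2-SVP in the gas phase goes with the more positive charge on C8 at the transition state, in the other one with the more negative; in one further pair the barrier differs though that charge does not.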